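`C[C:9]([CH3:2])=[CH:7][CH-:3][N+:5]#[C:6]C#N>>C[C:9](=[CH2:2])/[CH:7]=[CH:3]\[N:5]=[CH:6]\C#N`

`C[C:9]([CH3:2])=[CH:7][CH-:3][N+:5]#[C:6]c1cc(F)cc(F)c1>>C[C:9](=[CH2:2])/[CH:7]=[CH:3]\[N:5]=[CH:6]\c1cc(F)cc(F)c1`

The two reactions drawn here belong to one class: read from left to right, each is a [1,6] shift of hydrogen from a methyl group, cis to the dipole on the far carbon of the vinyl group, to the nitrile carbon of a C-vinyl nitrile ylide, giving a 2-azatriene.

The cyano member and the 3,5-difluorophenyl member share one framework and one set of bond changes. Each reactant contains a chain of six heavy atoms: C2, C9, C7, C3, N5 and C6. C2 is a methyl carbon on C9, which also bears another methyl group and is doubly bonded to C7. C7 is singly bonded to C3, a carbon with one hydrogen and the formal negative charge. C3 is attached to N5, which has the formal positive charge and a triple bond to C6. In the same step, in each member, H2-C2 breaks and H2-C6 forms. C2-C9 rises to a double bond, C9-C7 drops to a single bond and C7-C3 rises to a double bond, while the nitrogen-carbon triple bond of the reactant appears as a double bond in the product.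

The one group that is changed sits on C6, the atom that takes up H2. In the cyano member it is a cyano group, attached through its carbon. In the 3,5-difluorophenyl member it is a phenyl ring, attached through a ring carbon, with fluorine on the two ring carbons meta to that attachment. Each product is a neutral open chain: C2 is a terminal methylene, C9 keeps its other methyl group, and C6 holds the former H2 alongside the group it carried in the reactant.

Each structure is optimised at B3LYP-D3(BJ)/def2-SVP, and the harmonic frequencies are computed on it at the same level; a gap is called only where it is larger than 1.0 kcal/mol; both members' barriers are counted from the reactant at its lowest located minimum; the barriers are given at B3LYP-D3(BJ)/def2-SVP, in the gas phase, all of them; a free energy here means 298.15 K and an ideal gas at 1 atm for every molecule.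

The barriers in electronic energy are 13.5 kcal/mol for the cyano member and 12.4 kcal/mol for the 3,5-difluorophenyl member; the gap is 1.1 kcal/mol, and the lower barrier is the 3,5-difluorophenyl member's.

In free energy the barrier is 12.3 kcal/mol for the cyano member and 12.1 kcal/mol for the 3,5-difluorophenyl member: 0.2 kcal/mol apart, and so too close to call.

Going from electronic energy to free energy, the barrier of the cyano member moves by -1.2 kcal/mol, that of the 3,5-difluorophenyl member by -0.3 kcal/mol; the 3,5-difluorophenyl member's barrier less the cyano member's makes a gap of -1.1 kcal/mol before the change and of -0.2 kcal/mol after, a move of 0.9 kcal/mol.

Across 123 counted pairs of 113 reactions in this class, barriers move by 0.7 kcal/mol in the median, gaps by 0.3 kcal/mol, each taken without its sign; in eight of ten pairs the gap moves by 0.8 kcal/mol at most; the order that is called in electronic energy, in 40 pairs, stands in free energy in 30, is turned round in none and is too close to call in 10; this pair is among those counted.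

As for a further pair of this class, the gap in free energy is estimated as the gap in electronic energy, plus or minus 0.8 kcal/mol in eight cases of ten; a barrier by itself moves by 0.7 kcal/mol in the median, at least twice as far as a gap (0.3 kcal/mol); these numbers leave aside how near the harmonic treatment comes to the truth.

The gap of this pair moves by 0.9 kcal/mol, which lies beyond the 0.8 kcal/mol that covers eight cases of ten; the order of the two is called in electronic energy and too close to call in free energy.

How often such an estimate holds was counted on some computed cases of the class; for further cases it may hold less often.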